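I start with the drawing, `O=[C:8]1[O:2][CH2:7][CH:4]=[CH:3][C@H:1]1C(F)(F)F`. The ring has six atoms. Going round it I meet C1, C3, C4, C7, O2 and C8. C8 is a carbonyl carbon and carries the oxygen outside the ring. O2 is the ring oxygen, so this is a cyclic ester. C1 sits next to C8 and bears the trifluoromethyl group and one hydrogen. C7 is a methylene carbon bonded to O2. C3 and C4 share the ring's double bond. C3 is bonded to C1, and C4 is bonded to C7.

Now the products: `O=[C:8]=[O:2]` and the diene `[CH2:7]=[CH:4]/[CH:3]=[CH:1]/C(F)(F)F`. I commit to what must change. C1-C8 breaks. C7-O2 breaks. C1-C3 rises to a double bond. C4-C7 rises to a double bond. C3-C4 drops to a single bond. O2-C8 rises to a double bond. Two ring bonds break, and the ring falls apart into carbon dioxide and the diene.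

What should such a ring do? The forecaster reasoned that a cycloreversion of this kind would pass through a single transition state, with both bonds stretching along one coordinate. C1-C8 was expected to stretch ahead of C7-O2. The forecaster argued that the trifluoromethyl group would stabilise developing radical or anionic character on C1. It reasoned that C8 would readily begin its second double bond to O2. The forecaster thought that C7-O2 would be the stronger bond and would follow. The forecaster reasoned that two ring bonds would have to break before conjugation was established, and it inferred the barrier from the range of related cycloreversions. The forecaster judged that product stabilisation would come late, so the transition state should lie midway between the two ends.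

Now I walk the path from the reactant end. Energies are given in electronic energy at B3LYP-D3(BJ)/def2-SVP in the gas phase, unless something else is named, and a barrier is counted from the minimum at the reactant end of the path. For the bonds, bond orders are Wiberg bond orders in the IAO basis and charges are IAO charges. I keep my eye on the two ring bonds that break, C1-C8 and C7-O2. My first stop comes next. 3% into the stretch of the path in which the bonds change, the electronic energy at B3LYP-D3(BJ)/def2-SVP in the gas phase stands at 11.9 kcal/mol above the minimum at the reactant end of the path; C1-C8 is 1.56 Å long (bond order 0.90), C7-O2 is 1.61 Å long (0.84).

Where is the top of the climb? The transition state lies at 51% of the stretch of the path in which the bonds change. The blind forecast that the transition state would be central holds: judged by how far the bond changes have come, the transition state is central.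

How high is it? The calculation finds a barrier in electronic energy above the minimum at the reactant end of the path at B3LYP-D3(BJ)/def2-SVP in the gas phase that comes to 40.8 kcal/mol. Beside it stands a barrier in electronic energy above the minimum at the reactant end of the path at ωB97M-V/def2-TZVP//B3LYP-D3(BJ)/def2-SVP in the gas phase that comes to 46.0 kcal/mol. The blind forecast of 40.0 kcal/mol for the barrier in electronic energy above the minimum at the reactant end of the path at B3LYP-D3(BJ)/def2-SVP in the gas phase was 0.8 kcal/mol too low, which counts as a hit.

How do the two breaking bonds stand against each other at the saddle point? At the transition state, C1-C8 is less advanced than C7-O2.

Now I go over the top and look at the same two bonds on the way down. 77% into the stretch of the path in which the bonds change, the electronic energy at B3LYP-D3(BJ)/def2-SVP in the gas phase stands at 30.6 kcal/mol above the minimum at the reactant end of the path; C1-C8 is 2.14 Å long (bond order 0.20), C7-O2 is 2.29 Å long (0.08).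

How do the two bonds compare across the whole stretch? C1-C8 is half changed at 56% of the stretch of the path in which the bonds change, and C7-O2 is half changed at 41% of that stretch. On the sequence of the two, the blind forecast that C1-C8 would change before C7-O2 along the path has the numbers leaning against it: they put C7-O2 ahead, though not by enough on every measure for a firm call. For the path as a whole, the forecast that the path would run in one stage holds: along the path the bonds change in one stage.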